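I keep seeing several numbers quoted for one step: which of them is "the barrier"?

They all describe one and the same saddle point, so let us build up from the molecule itself. Here is the step as drawn: `O=[C:5]1[CH:1]=[C:7](c2ccccc2)[C@@H:2]1C(F)(F)F>>O=[C:5]=[CH:1]/[C:7](c1ccccc1)=[CH:2]\C(F)(F)F`. The reactant is drawn with a four-membered ring. C5 carries the carbonyl oxygen and is bonded to C1 and C2. C2 bears the trifluoromethyl group and a hydrogen, C7 bears the phenyl group, and C1 carries a hydrogen. On the right, C5 is bonded to the oxygen and to C1 alone, and the chain runs C5, C1, C7, C2. Reading across the arrow, C5-C2 breaks, C5-C1 rises to a double bond, C7-C2 rises to a double bond, and C1-C7 drops to a single bond.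

The step drawn here, read from left to right, is an electrocyclic ring opening of a cyclobutenone to a vinylketene.

Now your question splits in three. How high is the saddle point above the reactant? What happens to that height when the kind of energy changes? And what happens when the same structures are evaluated by another method?

For a start, what follows is electronic energy at ωB97M-V/def2-TZVP on geometries from B3LYP-D3(BJ)/def2-SVP in the gas phase wherever nothing else is named, with each barrier counted from the reactant at its lowest located minimum. On that footing the ring opening has a 27.1 kcal/mol barrier in electronic energy above the reactant at its lowest located minimum at ωB97M-V/def2-TZVP//B3LYP-D3(BJ)/def2-SVP in the gas phase.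

Now go through the kinds of energy, one at a time. Zero-point energy is the vibrational energy that a molecule keeps even in its lowest vibrational state. With that term included, the step has a 25.3 kcal/mol barrier in electronic energy with zero-point energy above the reactant at its lowest located minimum at ωB97M-V/def2-TZVP//B3LYP-D3(BJ)/def2-SVP in the gas phase. Next comes a 25.4 kcal/mol barrier in enthalpy above the reactant at its lowest located minimum at ωB97M-V/def2-TZVP//B3LYP-D3(BJ)/def2-SVP in the gas phase. Then there is a 25.4 kcal/mol barrier in free energy (harmonic, 1 atm) above the reactant at its lowest located minimum at ωB97M-V/def2-TZVP//B3LYP-D3(BJ)/def2-SVP in the gas phase.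

Two further choices remain, the treatment of low modes and the standard state. Taking the first alone, the step has a 25.4 kcal/mol barrier in free energy (low modes after Grimme, 1 atm) above the reactant at its lowest located minimum at ωB97M-V/def2-TZVP//B3LYP-D3(BJ)/def2-SVP in the gas phase. Taking the second alone, it has a 25.4 kcal/mol barrier in free energy (harmonic, 1 M) above the reactant at its lowest located minimum at ωB97M-V/def2-TZVP//B3LYP-D3(BJ)/def2-SVP in the gas phase. With both choices made, it has a 25.4 kcal/mol barrier in free energy (low modes after Grimme, 1 M) above the reactant at its lowest located minimum at ωB97M-V/def2-TZVP//B3LYP-D3(BJ)/def2-SVP in the gas phase.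

The same comparison can be made with the method that built the geometries. Going from electronic energy to free energy (harmonic, 1 atm) at B3LYP-D3(BJ)/def2-SVP in the gas phase lowers the barrier, counted from the reactant at its lowest located minimum, by 1.7 kcal/mol.

Now hold the structures still and change the method. Keeping the structures of the saddle point and of the minima on both sides as B3LYP-D3(BJ)/def2-SVP gave them, the barrier in electronic energy above the reactant at its lowest located minimum in the gas phase is 25.3 kcal/mol at B3LYP-D3(BJ)/def2-SVP, 26.7 kcal/mol at M06-2X/6-311+G(d,p), 28.5 kcal/mol at PBE0-D3(BJ)/def2-SVP, 28.5 kcal/mol at ωB97X-D/def2-TZVP and 27.1 kcal/mol at ωB97M-V/def2-TZVP.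

Each of the others can also be set against the method that built the geometries. Going from B3LYP-D3(BJ)/def2-SVP to M06-2X/6-311+G(d,p)//B3LYP-D3(BJ)/def2-SVP, in electronic energy in the gas phase, raises the barrier, counted from the reactant at its lowest located minimum, by 1.4 kcal/mol. Likewise, going from B3LYP-D3(BJ)/def2-SVP to PBE0-D3(BJ)/def2-SVP//B3LYP-D3(BJ)/def2-SVP, in electronic energy in the gas phase, raises the barrier, counted from the reactant at its lowest located minimum, by 3.2 kcal/mol. In the same way, going from B3LYP-D3(BJ)/def2-SVP to ωB97X-D/def2-TZVP//B3LYP-D3(BJ)/def2-SVP, in electronic energy in the gas phase, raises the barrier, counted from the reactant at its lowest located minimum, by 3.1 kcal/mol.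

Where does the step lead? The path from the ring to the open chain has a 3.1 kcal/mol reaction energy in electronic energy between the minima at the two ends of the path at ωB97M-V/def2-TZVP//B3LYP-D3(BJ)/def2-SVP in the gas phase, and the same path has a 3.0 kcal/mol reaction energy in electronic energy between the minima at the two ends of the path at B3LYP-D3(BJ)/def2-SVP in the gas phase.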